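`N#CC[N:3]=[N+:4]=[N-:7].C/[CH:2]=[CH:8]\CO>>C[C@@H:2]1[N:7]=[N:4][N:3](CC#N)[C@@H:8]1CO`

`N#CC[N:3]=[N+:4]=[N-:7].CC/[CH:8]=[CH:2]\C>>CC[C@@H:8]1[N:3](CC#N)[N:4]=[N:7][C@@H:2]1C`

Read from left to right, both reactions drawn here are of one class: each is a 1,3-dipolar cycloaddition of an azide to an alkene.

One change separates the two drawings: the group on C8 is hydroxymethyl in the hydroxymethyl member and ethyl in the ethyl member. That group sits directly on a reacting atom: C8 takes on a new bond. Everything else is shared. The azide in both is cyanomethyl azide, a chain N3, N4, N7 with a formal plus on N4, a formal minus on N7, and the cyanomethyl group on N3. The other partner has its double bond between C2 and C8, with a methyl group on C2 and the varied group on C8, both drawn on the same side of that double bond. In the hydroxymethyl member this partner is an allylic alcohol; in the ethyl member it is a plain alkene with no oxygen.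

Two bonds form in both members: N3-C8 and N7-C2. Nothing breaks outright in the drawing: C8-C2 drops to a single bond, and N3-N4 drops to a single bond. The products are triazolines, each a ring of five atoms (N3, N4, N7, C2, C8) with a double bond between N4 and N7 and no formal charges. The cyanomethyl group stays on N3, the methyl group on C2, and the varied group on C8, which is bonded to N3 in the ring.

Gaps of 1.0 kcal/mol or less are left uncalled; the energies at both levels rest on the geometries optimised at B3LYP-D3(BJ)/def2-SVP; the numbers compared are electronic energies in the gas phase; both members' barriers are counted from the separated molecules.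

The hydroxymethyl member's barrier stands at 10.0 kcal/mol and the ethyl member's at 11.3 kcal/mol at B3LYP-D3(BJ)/def2-SVP; the hydroxymethyl member's is the lower by 1.3 kcal/mol.

At ωB97M-V/def2-TZVP the calculation gives 16.7 kcal/mol for the hydroxymethyl member and 17.7 kcal/mol for the ethyl member; the gap, 1.0 kcal/mol, is too close to call.

The change from B3LYP-D3(BJ)/def2-SVP to ωB97M-V/def2-TZVP moves the hydroxymethyl member's barrier by +6.7 kcal/mol and the ethyl member's by +6.4 kcal/mol; the gap between the two, counted as the ethyl member's barrier less the hydroxymethyl member's, changes from +1.3 kcal/mol to +1.0 kcal/mol, by 0.3 kcal/mol.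

Across 490 counted pairs of 505 reactions in this class, a gap moves by 0.4 kcal/mol in the median where a barrier moves by 6.2 kcal/mol (sizes alone), and by 0.8 kcal/mol or less in eight pairs of ten; of the 278 pairs whose gap is called at B3LYP-D3(BJ)/def2-SVP, the order at ωB97M-V/def2-TZVP is the same in 240, the reverse in none and too close to call in 38; the count takes in this pair too.

Should a further pair of this class come up, the gap at B3LYP-D3(BJ)/def2-SVP carries over to ωB97M-V/def2-TZVP as it is, within 0.8 kcal/mol in eight cases of ten; a single barrier is another matter: its median move, 6.2 kcal/mol, is at least twice the gap's, 0.4 kcal/mol; none of these numbers says how accurate either level is.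

This pair's own move of the gap, 0.3 kcal/mol, lies within the 0.8 kcal/mol that covers eight cases of ten; the order of the two is called at B3LYP-D3(BJ)/def2-SVP and too close to call at ωB97M-V/def2-TZVP.

How often such an estimate holds was counted on some computed cases of the class; for further cases it may hold less often.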